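The methyl member: `O=C/[CH:2]=[CH:10]/C(F)(F)F.C[C:8](=[O:9])[O:4][OH:3]>>O=C[C@@H:2]1[C@@H:10](C(F)(F)F)[O:3]1.C[C:8]([OH:9])=[O:4]`. The trifluoromethyl member: `O=C/[CH:2]=[CH:10]/C(F)(F)F.FC(F)(F)[C:8](=[O:9])[O:4][OH:3]>>O=C[C@@H:2]1[C@@H:10](C(F)(F)F)[O:3]1.FC(F)(F)[C:8]([OH:9])=[O:4]`. The two reactions shown share their class: either one, taken from left to right as drawn, is an epoxidation of an alkene by a peracid (the Prilezhaev reaction).

Same in both: the alkene on the left-hand side, with an aldehyde group at one end of its double bond and a trifluoromethyl group at the other, and the epoxide on the right-hand side, a three-membered ring of two carbons and one oxygen. The aldehyde group stands on C2 and the alkene's trifluoromethyl group on C10, in both members. Beside the alkene, the left-hand side of each member has a peracid. Beside the epoxide, the right-hand side of each member has a carboxylic acid.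

The bond changes are the same for the methyl member and the trifluoromethyl member. New on the right-hand side: C2-O3 forms, C10-O3 forms, H3-O9 forms. Gone from the left-hand side: O3-H3 breaks, O3-O4 breaks. C2-C10 drops to a single bond, C8-O9 drops to a single bond, and O4-C8 rises to a double bond. O3 is the ring oxygen on the right-hand side.

The one group that changes from member to member stands on C8: a methyl group in the methyl member, a trifluoromethyl group in the trifluoromethyl member. On both sides it sits on an atom whose bonds to O4 and O9 change. On the left-hand side, O4 lies between C8 and O3. On the right-hand side, the group belongs to the acid, apart from the epoxide that holds C2, C10 and O3.

One definition serves both members: right-hand side less left-hand side, taken between the separate, relaxed molecules of the two sides; the structures of reactants and products were optimised once, at B3LYP-D3(BJ)/def2-SVP, and their harmonic frequencies come from that level too; two reaction energies within 1.0 kcal/mol of each other are too close to call; otherwise the more negative one is named as the lower; only the kind of energy changes; level and medium stay B3LYP-D3(BJ)/def2-SVP and the gas phase; a molecule's zero-point-corrected energy takes in, beside the electronic energy, the energy that its harmonic vibrations keep at absolute zero. The methyl member's reaction energy in electronic energy amounts to -44.5 kcal/mol, the trifluoromethyl member's to -48.0 kcal/mol: a difference of 3.5 kcal/mol, and the trifluoromethyl member lies lower. The methyl member has a reaction energy of -43.4 kcal/mol in the zero-point-corrected energy, the trifluoromethyl member one of -46.8 kcal/mol, so that the trifluoromethyl member lies 3.4 kcal/mol lower. The difference, the trifluoromethyl member's reaction energy less the methyl member's, is what a formal exchange would cost or give: the trifluoromethyl member's reaction forwards together with the methyl member's backwards. The shifts from electronic energy to the zero-point-corrected energy are +1.1 kcal/mol (the methyl member) and +1.2 kcal/mol (the trifluoromethyl member); the difference reads -3.5 kcal/mol in electronic energy and -3.4 kcal/mol in the zero-point-corrected energy and so changes by 0.1 kcal/mol. In this class, where 570 pairs of 412 reactions are counted, a pair's difference changes by a median of 0.1 kcal/mol, against 1.5 kcal/mol for a reaction energy alone, both as sizes; in eight pairs out of ten the change is 0.2 kcal/mol or less; a lower member can be named in electronic energy in 314 pairs: in the zero-point-corrected energy the same member is lower in 288, the other in none, and the call is too close in 26; that count includes this pair. If the pair is a new one of this class, the difference in electronic energy is kept as the estimate in the zero-point-corrected energy, with 0.2 kcal/mol either way covering eight cases out of ten; of the 314 ranked pairs the ranking survives in 288; one reaction energy alone shifts by 1.5 kcal/mol in the median, at least double the 0.1 kcal/mol of a difference; the 0.2 kcal/mol reflects how the differences scatter, not how accurate the harmonic treatment is. Carried over unchanged, this pair's difference would be off by 0.1 kcal/mol, within the 0.2 kcal/mol allowed; the ranking is the same both times: the trifluoromethyl member lies lower in electronic energy and in the zero-point-corrected energy.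

How often such an estimate holds was counted on some computed cases of the class; for further cases it may hold less often.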